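Look at what sits on the reacting atoms in `CC(=O)[C:5]#[N+:4][O-:6].CS[C:2]#[C:1]C>>CS[c:2]1[o:6][n:4][c:5](C(C)=O)[c:1]1C`: an acetyl group on C5 of the one molecule, and on the other a methylthio group on C2 and a methyl group on C1. The step drawn here, read from left to right, is a 1,3-dipolar cycloaddition of a nitrile oxide to an alkyne. The nitrile oxide `CC(=O)[C:5]#[N+:4][O-:6]` offers a chain of three reacting atoms: C5, triple-bonded to N4, which bears the formal positive charge, and O6, singly bonded to N4 and bearing the formal negative charge. The alkyne `C[C:1]#[C:2]SC` has its triple bond between C1 and C2, and its two ends carry different groups. The new bond C5-C1 forms between the acetyl-bearing carbon and the methyl-bearing alkyne carbon. The new bond O6-C2 forms between the oxygen and the sulfur-bearing alkyne carbon. The product `CS[c:2]1[o:6][n:4][c:5](C(C)=O)[c:1]1C` has a five-membered ring of C2, O6, N4, C5 and C1, and it carries no formal charges. C5-N4 and C1-C2, both triple as drawn in the reactants, are ring bonds there. One level serves throughout, B3LYP-D3(BJ)/def2-SVP, and the energies are electronic; every barrier is taken from the separated molecules; the structures are the gas-phase ones throughout, and a solvent model is laid on them in single-point calculations. From the gas phase to a conductor-like polarizable continuum model of toluene this step's barrier goes from 4.6 kcal/mol to 5.9 kcal/mol; the shift with the change of medium is +1.3 kcal/mol. In the class as counted, 285 steps, the same change of medium shifts the barrier by +1.1 kcal/mol in the median, and by +0.6 kcal/mol to +1.6 kcal/mol in eight of ten; this step belongs to those counted and lies within that span. If a further step of this class is in question, the estimate of the barrier in the conductor-like model of toluene is the value in the gas phase plus 1.1 kcal/mol, in most cases within 0.5 kcal/mol (so far does the span reach from its median); the margin is as wide as the shift scatters in the class and says nothing of a model's accuracy. For the step at hand, 4.6 kcal/mol plus 1.1 kcal/mol gives 5.7 kcal/mol, beside 5.9 kcal/mol computed in the conductor-like model of toluene, a distance of 0.2 kcal/mol, inside the margin; the barrier in the gas phase, left as it is, lies 1.3 kcal/mol from the value computed in the conductor-like model of toluene.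

How often such an estimate holds was counted on some computed cases of the class; for further cases it may hold less often.

This step's gas-phase barrier is better taken from ωB97M-V/def2-TZVP, which on the same geometries gives 12.5 kcal/mol.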